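`[C@H:1]1([n:12]2[n:3]n[cH:6][c:5]2-[c:13]2[cH:10]ccc3[c:2]2[cH:9]ccc3)[CH2:7][C@@H](O[C@@H]1CO)n1c(=O)[nH]c(=O)c(c1)C`

A triazole ring and a naphthalene ring meet at C5-C13, and the sugar ring of a thymine nucleoside hangs from N12 of the triazole through C1. The whole molecule is drawn here: `[C@H:1]1([n:12]2[n:3]n[cH:6][c:5]2-[c:13]2[cH:10]ccc3[c:2]2[cH:9]ccc3)[CH2:7][C@@H](O[C@@H]1CO)n1c(=O)[nH]c(=O)c(c1)C`. No bond forms or breaks: this is the passage of two joined aromatic rings through one plane. Of the four atoms beside the axis, C2 belongs to a fused ring, C10 bears a hydrogen, N12 bears a branched alkyl carbon and C6 bears a hydrogen. Going through the plane brings N12 past C10 and C6 past C2. A neural network potential named OrbMol v2 gave the energies and geometries.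

Working from the drawing alone, the forecaster judged both sides of the bond to be crowded, with the secondary sugar carbon on N12 at one end and the peri hydrogen H9 at the other. In this passage, the forecaster reasoned, the sugar carbon pressed against C10 and H10 while H6 pointed at H9 across C2, the easier of the two routes but still a double clash. The five-membered ring, splaying its substituents outward, seemed to soften both contacts, and the sugar carbon could turn to aim H1 towards H10 while the angles at C5 and C13 opened and the frame buckled a little. The forecaster therefore looked for a moderate barrier, drawn mostly from the sugar-side contact, with a lesser share from the peri contact and only a little given back by the loss of conjugation at the twisted minimum. At the start the rings were judged far from coplanar, weak conjugation losing to the crowding on both edges, yet short of perpendicular, given the room that the five-membered ring left.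

Counting starts at the starting minimum, in gas-phase electronic energy, unless noted. The computation yields a barrier of 13.7 kcal/mol in electronic energy and 12.2 kcal/mol in electronic energy for the reverse step. A single starting conformer stands behind the barrier. The guess for the barrier in electronic energy, 10.0 kcal/mol, was 3.7 kcal/mol too low. Alongside it stands 14.9 kcal/mol as the free energy of activation at 298 K (Grimme's treatment of low modes). The end lies 1.5 kcal/mol above the start in electronic energy, and in free energy at 298 K the end lies at 1.1 kcal/mol against the start.

At the outset the twist of one ring against the other is about 75°, at the top 4°, at the finish about 70°. The guess for the twist at the start, 70°, lay about 5° too narrow. The dihedral angle N12-C5-C13-C2 measures -174° at the top. On the edge where N12 faces C10, the closest contact at the top is H1···H10 at 1.72 Å, and where C6 passes C2, H6···H9 closes to 1.70 Å at the top. At the outset the angle N12-C5-C13 is 123°, at the top 126°, at the finish 122°, and C5-C13 is 1.49 Å at the top, against 1.48 Å at the outset and 1.48 Å at the finish. The potential was built to copy ωB97M-V/def2-TZVPD. At the top the torsion C7-C1-N12-N3 comes to -102°, and a turn about C1-N12 comes with the motion. A second flat form, N12 beside C2, was left out.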